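Two trifluoromethyl groups sit on the reacting atoms of the step `FC(F)(F)[C@H:3]([CH:5]=[CH2:8])[CH2:9][C:7](C(F)(F)F)=[CH2:1]>>FC(F)(F)/[CH:3]=[CH:5]/[CH2:8][CH2:1][C:7](C(F)(F)F)=[CH2:9]`: one on C3 and one on C7. C3 is joined to C5, which is double-bonded to the methylene end C8. C3 is also joined to C9, and C9 to C7, which is double-bonded to the methylene end C1. The new bond C8-C1 forms and C3-C9 breaks. C5-C3 rises to a double bond, and so does C9-C7, while C8-C5 drops to a single bond, and so does C7-C1. The step drawn here, read from left to right, is a Cope rearrangement. At the transition state the reacting atoms form a ring of six atoms, in a boat shape.

The forecaster reasoned that a boat path should cost more than a chair path. It reasoned that the group on C3 would weaken the breaking bond slightly and lower the barrier a little. The group on C7 was thought to do little. The forecaster expected a gain from turning the terminal vinyl group into an internal trans alkene. It expected a small penalty from moving a trifluoromethyl group from a saturated carbon onto an alkene carbon, so the step should run modestly downhill.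

Energies are given in electronic energy at ωB97M-V/def2-TZVP//B3LYP-D3(BJ)/def2-SVP in the gas phase and a barrier is counted from the reactant at its lowest located minimum, unless something else is named. The calculation finds a barrier of 45.0 kcal/mol at ωB97M-V/def2-TZVP//B3LYP-D3(BJ)/def2-SVP in the gas phase, in electronic energy, above the reactant at its lowest located minimum. On the height of the saddle point, the blind forecast of 40.0 kcal/mol for the barrier in electronic energy above the reactant at its lowest located minimum at ωB97M-V/def2-TZVP//B3LYP-D3(BJ)/def2-SVP in the gas phase proved 5.0 kcal/mol too low. Next in the series of energies comes a barrier of 43.8 kcal/mol at ωB97M-V/def2-TZVP//B3LYP-D3(BJ)/def2-SVP in the gas phase, in electronic energy with zero-point energy, above the reactant at its lowest located minimum. After that stands a barrier of 43.2 kcal/mol at ωB97M-V/def2-TZVP//B3LYP-D3(BJ)/def2-SVP in the gas phase, in enthalpy, above the reactant at its lowest located minimum. The series continues with a barrier of 44.7 kcal/mol at ωB97M-V/def2-TZVP//B3LYP-D3(BJ)/def2-SVP in the gas phase, in free energy (harmonic, 1 atm), above the reactant at its lowest located minimum. A different treatment of the low modes brings a barrier of 44.5 kcal/mol at ωB97M-V/def2-TZVP//B3LYP-D3(BJ)/def2-SVP in the gas phase, in free energy (low modes after Grimme, 1 atm), above the reactant at its lowest located minimum. The standard state of a free energy fixes the concentration of each dissolved species, or the pressure of each gas, to which that free energy refers. The other standard state brings a barrier of 44.7 kcal/mol at ωB97M-V/def2-TZVP//B3LYP-D3(BJ)/def2-SVP in the gas phase, in free energy (harmonic, 1 M), above the reactant at its lowest located minimum and a barrier of 44.5 kcal/mol at ωB97M-V/def2-TZVP//B3LYP-D3(BJ)/def2-SVP in the gas phase, in free energy (low modes after Grimme, 1 M), above the reactant at its lowest located minimum.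

The count can also start elsewhere. A second zero lies on the path itself, and from it the calculation yields a barrier of 40.5 kcal/mol at ωB97M-V/def2-TZVP//B3LYP-D3(BJ)/def2-SVP in the gas phase, in electronic energy, above the minimum at the reactant end of the path.

The step has a -3.0 kcal/mol reaction energy at ωB97M-V/def2-TZVP//B3LYP-D3(BJ)/def2-SVP in the gas phase, in electronic energy, between the minima at the two ends of the path. It also has a -2.4 kcal/mol reaction energy at B3LYP-D3(BJ)/def2-SVP in the gas phase, in electronic energy, between the minima at the two ends of the path. Its lowest minima show a 0.2 kcal/mol reaction energy at ωB97M-V/def2-TZVP//B3LYP-D3(BJ)/def2-SVP in the gas phase, in electronic energy, between the reactant and the product, each at its lowest located minimum. The blind forecast of -3.0 kcal/mol for the reaction energy in electronic energy between the reactant and the product, each at its lowest located minimum at ωB97M-V/def2-TZVP//B3LYP-D3(BJ)/def2-SVP in the gas phase proved 3.2 kcal/mol too low.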